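Here is the molecule: `c1ccc2c(nc(o2)NC2=N[C@H]([C:1]([C:6]([NH:4][c:3]3cncc[cH:2]3)=[O:5])=C(N2)C)c2c(cccc2)Cl)c1` Start at the benzoxazole end, where a benzene ring is fused to a ring holding oxygen and nitrogen. The carbon between those two atoms carries an amino link to the central dihydropyrimidine ring. Walking round that ring from the link, we pass an imine nitrogen and then a saturated stereocentre bearing a phenyl ring, with chlorine on the carbon beside the attachment point. Next comes C1, double-bonded to the ring carbon that holds the methyl group, and a ring amino group completes the circuit back to the link. C1 also carries the carbonyl carbon C6, which holds O5. From C6 the chain runs to N4, which bears H4 and the pyridine ring through C3. C2 is a ring neighbour of C3, and the pyridine nitrogen sits one carbon away from C3 on the other side.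

No bond forms or breaks: this is a turn around the carbon-nitrogen bond of an N-aryl amide. The axis is C6-N4, with the dihydropyrimidine and O5 on the carbonyl end, and H4 and the pyridine on the nitrogen end.

The neural network potential OrbMol v2 supplied the structures and energies. Several things stay open on paper. Which way do the groups on N4 pass O5? What happens to the axis and to the shape at N4 on top of the pass? Do the neighbouring groups stay still? What does the passage cost?

C3 and H4 trade places: C3 is on the side of O5 at the start, H4 at the end. The torsion O5-C6-N4-H4 is about 180° at the start, 74° in the transition state and about 5° at the end. The torsion O5-C6-N4-C3 moves from about -10° at the start to -59° in the transition state and to about -175° at the end. At the saddle point C3 and H4 straddle the carbonyl plane and lean toward O5. C6-N4 stands at 1.45 Å in the transition structure, against 1.37 Å at the start and 1.37 Å at the end. The angle sum at N4 moves from 360° through about 340° in the transition state to 360°.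

Now the neighbours. The group joined through C1-C6 turns as well. At the start C6-C1 is 1.49 Å, at the transition state 1.46 Å, at the end 1.50 Å. On the other flank of the axis, the pyridine joins in. A turn about N4-C3 comes with the motion. At the start the twist about N4-C3 (zero when flat) is about 5°, at the transition state about 25°, at the end about 50°.

Counting starts at the first minimum, with gas-phase electronic energy. The turn meets a barrier of 10.3 kcal/mol.

The barrier comes from a single initial conformer. Counted from the start, the final form is 1.8 kcal/mol higher.

The potential stands in for ωB97M-V in def2-TZVPD. The profile also carries 8.5 kcal/mol for the reverse step.

Just one of the two paths over the top was calculated.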